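Faced with `CCS/[CH:7]=[CH:4]/[CH:9]=[CH2:1].CCOC(=O)[C:5]#[CH:3]>>CCOC(=O)[C:5]1=[CH:3][CH2:1][CH:9]=[CH:4][C@@H:7]1SCC`, the forecaster thought of a push from the sulfur and a pull from the ester. The step drawn here, read from left to right, is a Diels-Alder reaction with an alkyne as the dienophile. Turning an acyl group about its bond to the alkyne carbon can give more than one saddle point, and only one of them is given here, so its barrier is not shown to be the lowest; in a check of twelve reactions of ester and ketone alkynes (b3lyp-d3bj with def2-svp, three starts each, one group turned) two or three were found, the next about as high as the lowest on ten. I fix the names now: partner A is `[CH2:1]=[CH:9]/[CH:4]=[CH:7]/SCC`, which bears C1, C4, C7 and C9, and partner B is `[CH:3]#[C:5]C(=O)OCC`, which bears C3 and C5.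

I read the drawing before anything else. C1 is the bare methylene end of partner A. C7 carries the ethylthio group. C3 is the alkyne carbon with a hydrogen. C5 carries the ester group. C1-C3 forms. C7-C5 forms. The new ring holds six carbons. C9-C4 rises to a double bond. C1-C9 and C4-C7 drop to single bonds. C3-C5 is triple on the left and double on the right. That much is certain.

Now I follow the forecaster. The forecaster reasoned that the sulfur lone pair pushed density into partner A. It thought this would gather the highest occupied orbital at C1. The forecaster reasoned that the ester pulled density out of partner B. It expected the lowest unoccupied orbital to be largest at C3. It thought C7 and C5 carried the smaller coefficients. The forecaster concluded that C1-C3 should be short at the transition state. It expected C7-C5 to be long and hardly engaged. The forecaster argued that this matched pairing should lower the barrier against an unactivated case. It judged that activated additions of this kind would give a guide to the figure for the barrier. The closure should also release a great deal of energy. The forecaster reasoned that this would pull the transition state toward the reactant side. With the bonds only partly formed, it judged the transition state early.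

I turn to the calculation. Is there a true saddle point? The optimised structure has a single imaginary frequency of 423i cm-1.

I take C1-C3 now. The saddle point has C1-C3 at 2.04 Å at the transition state. The forecast of 2.15 Å for C1-C3 is 0.11 Å longer than the calculated value and counts as a hit.

Then C7-C5. This bond stands with C7-C5 at 2.71 Å. The forecast of 2.55 Å for C7-C5 is 0.16 Å shorter than the calculated value.

For scale, the finished ring has C1-C3 at 1.50 Å at the product end of the path and C7-C5 at 1.50 Å.

How far have the two bonds come? Charges are IAO charges and bond orders are Wiberg bond orders in the IAO basis, at B3LYP-D3(BJ)/def2-SVP. I read C1-C3 with a bond order of 0.42 at the transition state and C7-C5 with a bond order of 0.14. C1-C3 stands at 40% of its change in bond order, and C7-C5 stands at 14% of its change in bond order. The two forming bonds have made 27% of their change in bond order on average. The blind forecast that the transition state would be early holds: this is an early transition state.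

I note a synchronicity of 0.51 at the transition state. And the sequence? Along the path C1-C3 changes before C7-C5. Does the path pause anywhere? The path has a single stage. What does the imaginary mode do? C1-C3 makes up 88% of the stretching of the two forming bonds in the imaginary mode, and C7-C5 makes up 12% of the stretching of the two forming bonds in the imaginary mode.

The remaining bonds of partner A stand at C9-C4 with a bond order of 1.34 at the transition state, C1-C9 with a bond order of 1.46 and C4-C7 with a bond order of 1.53. In partner B I find C3-C5 with a bond order of 2.43.

Which orbital pair is closer? The gap from the HOMO of partner B to the LUMO of partner A at B3LYP-D3(BJ)/def2-SVP, 6.9 eV, is larger than the gap from the HOMO of partner A to the LUMO of partner B at B3LYP-D3(BJ)/def2-SVP, 4.2 eV.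

The energies come last. Here the level is PBE0-D3(BJ)/def2-TZVP//B3LYP-D3(BJ)/def2-SVP in the gas phase, energies are told in electronic energy and a barrier is measured from the separated molecules, save where something else is named. The whole step comes to a reaction energy of -74.5 kcal/mol at PBE0-D3(BJ)/def2-TZVP//B3LYP-D3(BJ)/def2-SVP in the gas phase, in electronic energy, between the separate, relaxed molecules of the two sides. The climb comes out as a barrier of 9.1 kcal/mol at PBE0-D3(BJ)/def2-TZVP//B3LYP-D3(BJ)/def2-SVP in the gas phase, in electronic energy, above the separated molecules. The blind forecast of 15.0 kcal/mol for the barrier in electronic energy above the separated molecules at PBE0-D3(BJ)/def2-TZVP//B3LYP-D3(BJ)/def2-SVP in the gas phase lies 5.9 kcal/mol over the calculated value. On the same geometries the more reliable ωB97M-V/def2-TZVP gives this step a barrier of 15.6 kcal/mol and a reaction energy of -70.5 kcal/mol.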